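`FC(F)(F)[C:9]([CH:3]=[CH2:1])=[N+:4]=[N-:2]`

The diazo carbon C9 carries two carbon substituents: a trifluoromethyl group and a vinyl group. The vinyl group is attached through its inner carbon C3, which bears one hydrogen, and it ends in the methylene carbon C1, which bears two. C9 is also bonded to the diazo unit: N4 is attached directly to C9, and N2 stands at the terminus. N4 carries a formal positive charge and N2 a formal negative charge. The trifluoromethyl group lies outside the chain of reacting atoms, which runs C1, C3, C9, N4, N2: five atoms in a row, with C1 and N2 at its two ends. The reaction as drawn is `FC(F)(F)[C:9]([CH:3]=[CH2:1])=[N+:4]=[N-:2]>>FC(F)(F)[C:9]1=[CH:3][CH2:1][N:2]=[N:4]1`. A new bond links the two ends of the chain, and the product is a ring of five atoms: three carbons and two nitrogens. One bond forms, C1-N2, and none breaks. Around the ring the atoms stand in the order C1, C3, C9, N4, N2. C1-C3 drops to a single bond, so C1 is a saturated methylene carbon in the product, bonded to C3 and N2. C3-C9 rises to a double bond, so the carbon-carbon double bond of the vinyl group has shifted one position along the chain and now ends at the carbon bearing the trifluoromethyl group. N4 stays bonded to C9, but C9-N4 drops to a single bond, and the formal charges on N4 and N2 are absent from the drawn product. No hydrogen changes its atom: C1 keeps two and C3 keeps one, so the product is an isomer of the reactant. The change as drawn is a ring closure, from an open chain to a neutral ring. Energies are electronic, at B3LYP-D3(BJ)/def2-SVP; the barrier is counted from the minimum at the reactant end of the path; each number in a solvent rests on single points at the gas-phase geometries and is set against the gas phase; 0.5 kcal/mol or less counts as about the same. The calculation gives a barrier of 25.7 kcal/mol in the gas phase. In acetonitrile the conductor-like model lowers the barrier by 0.5 kcal/mol and SMD lowers it by 1.1 kcal/mol: the first counts as about the same as in the gas phase. In toluene the conductor-like model lowers the barrier by 0.2 kcal/mol and SMD lowers it by 0.7 kcal/mol: the first counts as about the same as in the gas phase. In the conductor-like model the barrier comes out about the same in acetonitrile and in toluene: 0.3 kcal/mol apart. By charge is meant the IAO charge. The labelled atoms are the methylene carbon C1, the vinyl carbon C3, the diazo carbon C9 and the diazo nitrogens N4 and N2, and at them C1-N2 forms, C1-C3 and C9-N4 drop to single bonds and C3-C9 rises to a double bond. At the transition state the labelled atoms bear 0.29 e less charge, signs aside, than at the reactant end of the path. Of every 100 of the 7,221 steps computed alike whose labelled atoms bear over 0.10 e less charge, signs aside, at the transition state, acetonitrile in the conductor-like model lowers the barrier in 31, leaves it about the same in 37 and raises it in 32: this step is one of the 37 with about the same barrier; in SMD acetonitrile lowers this step's barrier.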